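`CC(C)/[CH:4]=[S+:8]/[O-:5].O=C(C(F)(F)F)[CH:7]=[CH2:3]`

An isopropyl group and one hydrogen sit on C4, and a trifluoroacetyl group and one hydrogen sit on C7, in the reaction `CC(C)/[CH:4]=[S+:8]/[O-:5].O=C(C(F)(F)F)[CH:7]=[CH2:3]>>CC(C)[C@@H:4]1[S:8][O:5][CH2:3][C@@H:7]1C(=O)C(F)(F)F`. As drawn, from left to right, this step is a 1,3-dipolar cycloaddition of a sulfine (a thiocarbonyl oxide) to an alkene. The sulfine `CC(C)/[CH:4]=[S+:8]/[O-:5]` is a chain of three atoms: C4 is doubly bonded to S8, and S8 is singly bonded to O5, with a formal positive charge on S8 and a formal negative charge on O5. Neither S8 nor O5 carries a substituent, and the two ends of the chain are C4, with its isopropyl group, and the bare oxygen O5. The alkene `[CH2:3]=[CH:7]C(=O)C(F)(F)F` has its double bond between C7 and C3. C3 is a terminal methylene carbon with two hydrogens and no other substituent. C7 is bonded to a carbonyl carbon that carries a trifluoromethyl group, and the carbonyl group therefore stands directly next to the double bond. The ends of the chain meet the ends of the alkene: C4-C7 forms between the carbon end of the sulfine and the alkene carbon with the carbonyl group, and O5-C3 forms between the oxygen end and the methylene carbon. C4-S8 drops to a single bond, and C7-C3 drops to a single bond. At the saddle point the reacting atoms form a ring of five atoms, and the transition state is endo, with the trifluoroacetyl carbonyl group s-cis to the reacting C7-C3 double bond. The product `CC(C)[C@@H:4]1[S:8][O:5][CH2:3][C@@H:7]1C(=O)C(F)(F)F` has a new five-membered ring in which S8 is bonded to C4 and O5, neither S8 nor O5 bears a formal charge, C3 is a methylene carbon bonded to oxygen, and C4 and C7 are stereocentres bearing the isopropyl group and the trifluoroacetyl group. On geometries from B3LYP-D3(BJ)/def2-SVP throughout: electronic energies in the gas phase, with barriers from the complex of the two partners. The barriers here count from the complex to which the two molecules first bind: at B3LYP-D3(BJ)/def2-SVP it lies 10.8 kcal/mol below them, and from them the barrier would read -2.8 kcal/mol, a negative number. The depth of the complex is no sharp number here: in a double-zeta basis close partners borrow each other's basis functions, and that lowers both the complex and the transition state by a few kcal/mol against the separated molecules. The barrier of this step: 8.0 kcal/mol at B3LYP-D3(BJ)/def2-SVP; 13.7 kcal/mol at B3LYP-D3(BJ)/def2-TZVP; the move, +5.7 kcal/mol. Eight of ten of the 450 steps of its class computed alike show a move between +4.5 kcal/mol and +6.9 kcal/mol, with a median of +5.7 kcal/mol: this step lies inside that span. For a next step of this class computed alike: add the class's median to the barrier at B3LYP-D3(BJ)/def2-SVP and allow for 1.2 kcal/mol: in eight of ten or more of these steps the sum lay that near the barrier at B3LYP-D3(BJ)/def2-TZVP. On this step itself 8.0 kcal/mol with the median added gives 13.7 kcal/mol, 0.0 kcal/mol from the 13.7 kcal/mol at B3LYP-D3(BJ)/def2-TZVP: within that allowance; without the median added the miss is 5.7 kcal/mol; this step is one of the 450 steps counted.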